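`Fc1cccc([C:6]2=[C:4](C(F)(F)F)[C@@H:5]3CC[C@H:9]2[C:1]3=[O:8])c1>>[O+:8]#[C-:1].Fc1cccc([C:6]2=[CH:9]CC[CH:5]=[C:4]2C(F)(F)F)c1`

`FC(F)(F)[C:4]1=[C:6](c2ccco2)[C@H:9]2CC[C@@H:5]1[C:1]2=[O:8]>>[O+:8]#[C-:1].FC(F)(F)[C:4]1=[CH:5]CC[CH:9]=[C:6]1c1ccco1`

The two reactions drawn here belong to one class: read from left to right, each is a cheletropic loss of carbon monoxide from a cyclic ketone to a diene.

The 3-fluorophenyl member and the 2-furyl member share one frame. Each reactant is a bridged bicyclic ketone. A six-membered carbocycle runs through C9, C6, C4, C5 and two methylene carbons, and the carbonyl carbon C1, doubly bonded to O8, spans this ring as a one-atom bridge between C9 and C5. C6 and C4 are joined by the carbon-carbon double bond of the frame, and C4 bears a trifluoromethyl group in both members. Two bonds break, C9-C1 and C5-C1, and no bond forms between atoms that were unbonded. C1 departs with O8 as carbon monoxide, and C1-O8 rises to a triple bond. In the six-membered ring that remains, C9-C6 rises to a double bond, C4-C5 rises to a double bond, and C6-C4 drops to a single bond.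

The one group that is changed stands on C6. In the 3-fluorophenyl member it is a benzene ring with fluorine meta to the link to C6. In the 2-furyl member it is a five-membered ring holding one oxygen, linked to C6 through the carbon next to that oxygen. C6 is an end of both C9-C6 and C6-C4, and it is bonded to C9, one of the two carbons that part from C1. Each organic product is a cyclohexadiene with the changed group on C6 and the trifluoromethyl group on C4.

Gaps of 1.0 kcal/mol or less are left uncalled; the kind of energy and the level stay the same throughout: electronic energy, at B3LYP-D3(BJ)/def2-SVP; both members' barriers are counted from the reactant at its lowest located minimum; both media use one set of geometries, optimised in the gas phase.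

In the gas phase the barrier is 35.4 kcal/mol for the 3-fluorophenyl member and 37.4 kcal/mol for the 2-furyl member: the 3-fluorophenyl member has the lower barrier, by 2.0 kcal/mol.

The 3-fluorophenyl member comes to a barrier of 36.2 kcal/mol in a conductor-like polarizable continuum model of toluene, the 2-furyl member to one of 37.8 kcal/mol; the gap is 1.6 kcal/mol, and the lower barrier is the 3-fluorophenyl member's.

Between the gas phase and the conductor-like model of toluene the two barriers move by +0.8 kcal/mol (the 3-fluorophenyl member) and +0.4 kcal/mol (the 2-furyl member); taken as the 2-furyl member's barrier less the 3-fluorophenyl member's, the gap is +2.0 kcal/mol in the gas phase and +1.6 kcal/mol in the conductor-like model of toluene, a move of 0.4 kcal/mol.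

Over 320 counted pairs, made of 264 reactions of this class, a barrier's move has a median size of 1.1 kcal/mol, a gap's move one of 0.1 kcal/mol, and eight of ten gaps move by no more than 0.3 kcal/mol; counted over the 131 pairs whose gap is called in the gas phase: the same order in the conductor-like model of toluene in 122, the other order in none, too close to call in 9; this pair is one of those counted.

If a further pair of this class is in question, the gap in the conductor-like model of toluene is estimated as the gap in the gas phase, plus or minus 0.3 kcal/mol in eight cases of ten; a barrier by itself moves by 1.1 kcal/mol in the median, at least twice as far as a gap (0.1 kcal/mol); these numbers are on the change of medium alone, not on how true the continuum model is.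

Here the gap moves by 0.4 kcal/mol, which is beyond the allowance of 0.3 kcal/mol; and the order stands: the lower barrier is the 3-fluorophenyl member's in the gas phase and in the conductor-like model of toluene.

How often such an estimate holds was counted on some computed cases of the class; for further cases it may hold less often.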